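`O=[C:2]1[CH2:8][CH:6]=[C:4](Cl)[C@H:9](c2ccccc2)[O:1]1>>O=[C:2]=[O:1].Cl/[C:4]([CH:6]=[CH2:8])=[CH:9]/c1ccccc1`

`N#CC[C:4]1=[CH:6][CH2:8][C:2](=O)[O:1][C@@H:9]1c1ccccc1>>N#CC/[C:4]([CH:6]=[CH2:8])=[CH:9]/c1ccccc1.O=[C:2]=[O:1]`

The two reactions drawn here belong to one class: read from left to right, each is a retro-hetero-Diels-Alder loss of carbon dioxide from a 3,6-dihydro-2-pyranone to a diene.

What stays the same in the chloro member and the cyanomethyl member is the ring and what happens to it. Each starting material is a cyclic ester with six atoms in its ring. Going round from the ring oxygen O1, there is the carbonyl carbon C2, the methylene carbon C8, the alkene carbons C6 and C4, and then C9, which carries a hydrogen and a phenyl group and closes back onto O1.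

Two single bonds break in each reaction: C8-C2 and C9-O1. No new bond joins atoms that were apart; the other changes are in the order of bonds already there. O1-C2 rises to a double bond, and with the carbonyl oxygen already on C2, that unit leaves as carbon dioxide. C8-C6 and C4-C9 each rise to a double bond, and C6-C4 drops to a single bond. The carbons C8, C6, C4 and C9 remain joined as an open-chain diene, with a methylene end at C8 and the phenyl group at C9.

The one change is the group on C4: a chlorine atom in the chloro member, a cyanomethyl group in the cyanomethyl member. C4 keeps the same three neighbours throughout, and the group stays bonded to it in the diene. C4 stands right next to C9, one end of the breaking C9-O1 bond.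

Either member's barrier starts from the reactant at its lowest located minimum; all barriers here are electronic energies in the gas phase; which barrier is the lower is said only for gaps over 1.0 kcal/mol; the energies at both levels rest on the geometries optimised at B3LYP-D3(BJ)/def2-SVP.

At B3LYP/def2-SVP the calculation gives 40.3 kcal/mol for the chloro member and 41.6 kcal/mol for the cyanomethyl member; between the two lies a gap of 1.3 kcal/mol, the chloro member being the lower.

At B3LYP-D3(BJ)/def2-SVP, the chloro member has a barrier of 39.9 kcal/mol and the cyanomethyl member one of 41.0 kcal/mol, a gap of 1.1 kcal/mol with the chloro member as the lower.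

The chloro member's barrier moves by -0.4 kcal/mol from B3LYP/def2-SVP to B3LYP-D3(BJ)/def2-SVP, the cyanomethyl member's by -0.6 kcal/mol: the gap (the cyanomethyl member's barrier less the chloro member's) goes from +1.3 kcal/mol to +1.1 kcal/mol and so moves by 0.2 kcal/mol.

Across 387 counted pairs of 306 reactions in this class, the sizes of the moves have these medians: 0.9 kcal/mol for a barrier, 0.4 kcal/mol for a gap; for eight of ten gaps the move is 1.0 kcal/mol or less; among the 253 pairs with a called gap at B3LYP/def2-SVP the order is the same at B3LYP-D3(BJ)/def2-SVP for 236, the other way round for none and too close to call for 17; this pair is among those counted.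

Where a further pair of the class comes in, the gap at B3LYP/def2-SVP carries over to B3LYP-D3(BJ)/def2-SVP as it is, within 1.0 kcal/mol in eight cases of ten; against a gap's 0.4 kcal/mol, a barrier's own median move is 0.9 kcal/mol: twice as much or more; what is counted is what the change of level does to a pair's gap, not the error of either level.

Here the gap moves by 0.2 kcal/mol, which is within the allowance of 1.0 kcal/mol; the pair's order holds: the chloro member has the lower barrier at B3LYP/def2-SVP and at B3LYP-D3(BJ)/def2-SVP.

How often such an estimate holds was counted on some computed cases of the class; for further cases it may hold less often.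

The barriers are better taken from ωB97M-V/def2-TZVP, which on the same geometries gives 47.5 kcal/mol for the chloro member and 49.0 kcal/mol for the cyanomethyl member.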